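Question: for the fragmentation `[H]/N=[CH:8]\[CH2:6]/[C:1](=N/[H])[O:9]C>>N=[C:1]=[CH2:6].[H]/N=[CH:8]\[O:9]C`, which bonds change, in what sequence, where does the transition state lie, and how high is the barrier?

Start with the structure as drawn. The reactant `[H]/N=[CH:8]\[CH2:6]/[C:1](=N/[H])[O:9]C` has a methylene carbon, C6, between two unsaturated carbons. On one side stands C8, which carries one hydrogen and a double bond to an imine nitrogen. On the other side stands C1, which carries its own double bond to nitrogen and the methoxy oxygen O9. The products are `N=[C:1]=[CH2:6]` and `[H]/N=[CH:8]\[O:9]C`. Reading one side against the other, the methoxy group leaves C1 and ends on C8. The bond C8-O9 forms. The bond C1-O9 breaks. The bond C6-C8 breaks. The bond C6-C1 rises to a double bond, which gives the cumulated product. No hydrogen changes its place. The reacting atoms C1, C6, C8 and O9 make up a ring of four atoms at the transition state.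

What would one expect from these structures alone? The forecaster reasoned that a four-membered cyclic exchange of single bonds is electronically disfavoured, so the barrier should lie above that of ordinary pericyclic steps. It thought that the groups would help to some degree. The forecaster pictured the imine carbon C8 as electrophilic, so that a lone pair on O9 could begin to add there as the bond from O9 to C1 stretches. The forecaster assumed that the nitrogen on C1 could stabilise positive character arising at that carbon. The cleavage of C6-C8 was expected to come only afterwards, so that C8-O9 would change before C6-C8. The path should then pass a single transition state but run in two recognisable stages. The forecaster judged that the heavy-atom changes are shared between forming and breaking bonds, and it expected a central transition state.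

Now follow the path from the reactant end. Two conventions are needed: the level is B3LYP-D3(BJ)/def2-SVP in the gas phase and the energies are given in electronic energy, unless something else is named; a barrier is counted from the minimum at the reactant end of the path. Also, bond orders are Wiberg bond orders in the IAO basis and charges are IAO charges.

Look at the oxygen and its two carbon neighbours at a point on the way up, with the carbon-carbon bond for reference: at 26% of the stretch of the path in which the bonds change the electronic energy at B3LYP-D3(BJ)/def2-SVP in the gas phase is 60.8 kcal/mol above the minimum at the reactant end of the path, with C8-O9 at 1.89 Å (bond order 0.23), C6-C8 at 1.57 Å (0.93), C1-O9 at 1.74 Å (0.65).

The next thing to ask is how the three bonds are spread over the path. C1-O9 reaches half of its change at 35% of the stretch of the path in which the bonds change. C8-O9 reaches half of its change at 47% of that stretch, and C6-C8 reaches half of its change at 65% of that stretch. On the sequence of the new bond and the carbon-carbon cleavage, the blind forecast that C8-O9 would change before C6-C8 along the path holds: along the path C8-O9 changes before C6-C8. Along the path C6-C8 lags behind C1-O9. As to the number of stages, the blind forecast that the path would run in two stages does not hold: along the path the bonds change in one stage.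

Where is the top? The transition state lies at 53% of the stretch of the path in which the bonds change. The blind forecast that the transition state would be central holds: judged by how far the bond changes have come, the transition state is central. Within the four-membered ring there, at the transition state, C6-C8 is less advanced than C8-O9.

At the product end of the stretch the question is whether the two fragments are still connected through C6-C8 or C1-O9: at 99% of the stretch of the path in which the bonds change the electronic energy at B3LYP-D3(BJ)/def2-SVP in the gas phase is 48.1 kcal/mol above the minimum at the reactant end of the path, with C8-O9 at 1.39 Å (bond order 0.95), C6-C8 at 2.38 Å (0.08), C1-O9 at 2.49 Å (0.01).

Finally the height. The top of this path corresponds to an 81.1 kcal/mol barrier in electronic energy above the minimum at the reactant end of the path at B3LYP-D3(BJ)/def2-SVP in the gas phase. A single-point refinement on the same geometries yields an 85.1 kcal/mol barrier in electronic energy above the minimum at the reactant end of the path at ωB97M-V/def2-TZVP//B3LYP-D3(BJ)/def2-SVP in the gas phase. For the size of the barrier, the blind forecast of 47.0 kcal/mol for the barrier in electronic energy above the minimum at the reactant end of the path at B3LYP-D3(BJ)/def2-SVP in the gas phase came out 34.1 kcal/mol too low.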